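How does this ring closure respond when the 2-methoxyphenyl group on the alkyne is exchanged for a pentafluorophenyl group?

Let us begin with the drawing, `C[C:8]#[N+:3][CH2-:2].COc1ccccc1[C:4]#[C:9]C>>COc1ccccc1[C:4]1=[C:9](C)[C:8](C)=[N:3][CH2:2]1`. The partner `[CH2-:2][N+:3]#[C:8]C` offers two reacting carbons joined through N3: the methylene carbon C2 and C8, which bears a methyl group. The alkyne `C[C:9]#[C:4]c1ccccc1OC` offers C9, which bears a methyl group, and C4, which bears the aryl ring. C8-C9 forms and C2-C4 forms, closing a ring. In `C[C:9]#[C:4]c1c(F)c(F)c(F)c(F)c1F` a pentafluorophenyl group stands in place of the 2-methoxyphenyl group. That group sits directly on C4, an atom that takes part in a new bond.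

The forecaster reasoned that the barrier should fall as the alkyne becomes poorer in electrons. The forecaster expected the pentafluorophenyl group to pull density out of the alkyne and make C4 a better electrophile for C2, mistaking C4 for the electrophilic end, which with an electron-withdrawing ring is the far carbon, C9. On the forecaster's reasoning, the 2-methoxyphenyl group should do the opposite, and its ortho position should also hinder the approach of C2 to C4. The forecaster concluded that the pentafluorophenyl member would have the lower barrier. The forecaster judged that an aryl group would pass on its effect softly, and that this would limit the gap between the members.

Unless something else is named, an energy here is an electronic energy at ωB97M-V/def2-TZVP on geometries from B3LYP-D3(BJ)/def2-SVP in the gas phase, and a barrier is counted from the complex of the two partners. On the order of the two barriers: the blind forecast that the pentafluorophenyl member would have the lower barrier holds: the barrier in electronic energy above the complex of the two partners at ωB97M-V/def2-TZVP//B3LYP-D3(BJ)/def2-SVP in the gas phase for the 2-methoxyphenyl member, 15.7 kcal/mol, is higher than that for the pentafluorophenyl member, 11.0 kcal/mol. The blind forecast of 3.0 kcal/mol for the gap by which the pentafluorophenyl member would lie below the other, both barriers taken in electronic energy above the complex of the two partners at ωB97M-V/def2-TZVP//B3LYP-D3(BJ)/def2-SVP in the gas phase, came out 1.7 kcal/mol too small, which counts as a hit. In the calculation, the barrier in electronic energy above the complex of the two partners at ωB97M-V/def2-TZVP//B3LYP-D3(BJ)/def2-SVP in the gas phase of the 2-methoxyphenyl member lies 4.7 kcal/mol above that of the pentafluorophenyl member.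

Now let us look at the two transition states, one bond at a time. The bond orders are of Wiberg's kind, in the IAO basis and the charges are IAO charges, at B3LYP-D3(BJ)/def2-SVP. The group stands on C4. The bond to ask about next is C2-C4. C2-C4 at the transition state of the pentafluorophenyl member, 2.64 Å, is longer than that bond at the transition state of the 2-methoxyphenyl member, 2.59 Å.

Inside each member, the two new bonds can be set side by side. C2-C4 at the transition state of the 2-methoxyphenyl member, 2.59 Å, is longer than C8-C9, 2.35 Å, and at the transition state of the 2-methoxyphenyl member, C8-C9 and C2-C4 are about equally far along. In the other member, C2-C4 at the transition state of the pentafluorophenyl member, 2.64 Å, is longer than C8-C9, 2.34 Å.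

Several atoms remain to check. The two members are about the same in the C8-C9 distance, the charge on C8, the charge on C2 and the charge on C4, all at the transition state. At C9, the charge on C9 at the transition state of the pentafluorophenyl member, -0.01 e, is more positive than that at the transition state of the 2-methoxyphenyl member, -0.04 e. As for the place on the path, the transition state is early in both members.

The step ends in `COc1ccccc1C1=C(C)C(C)=NC1` and `CC1=NCC(c2c(F)c(F)c(F)c(F)c2F)=C1C`, and the reaction energy in electronic energy between the minima at the two ends of the path at ωB97M-V/def2-TZVP//B3LYP-D3(BJ)/def2-SVP in the gas phase for the pentafluorophenyl member, -92.6 kcal/mol, is lower than that for the 2-methoxyphenyl member, -89.1 kcal/mol.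

One last pair of energies is worth seeing. The 2-methoxyphenyl member has a barrier of 14.6 kcal/mol in electronic energy above the complex of the two partners at B3LYP-D3(BJ)/def2-SVP in the gas phase for the 2-methoxyphenyl member, and the pentafluorophenyl member has a barrier of 9.7 kcal/mol in electronic energy above the complex of the two partners at B3LYP-D3(BJ)/def2-SVP in the gas phase for the pentafluorophenyl member.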